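I start with the ring as drawn: `C[C:2]1(N)[CH2:8][NH:6][CH:5](O)[CH2:4]1`. It has five members. C2 carries a methyl group and an amino group. C8 is a methylene between C2 and N6. C5 carries a hydroxy group and sits between N6 and C4. C4 is a plain methylene that joins C5 to C2.

Now the products, `O[CH-:5][NH+:6]=[CH2:8]` and `C[C:2](N)=[CH2:4]`. The ring falls into two fragments. C5-C4 breaks. C2-C8 breaks. No new bond is made. C2-C4 rises to a double bond in the fragment that keeps the methyl and amino groups. The other fragment keeps C8, N6 and C5, and there N6-C8 rises to a double bond, with a formal positive charge on N6 and a formal negative charge on C5.

What would one expect from the drawing alone? The forecaster reasoned that the split should cost much energy, since the charged three-atom fragment would be a high-energy species. It reasoned that cutting two ring bonds at one go would demand a barrier to suit. The forecaster argued that C2-C8 should stretch before C5-C4, because the amino group on C2 and the nitrogen next to C8 would stabilise the developing radical character at both ends. It thought that C5-C4 going first would leave C4 as a bare methylene centre. The forecaster concluded that the transition state should look like the products, with the energy cost of the split as its ground. It expected a single transition state and no intermediate.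

I commit to walking the path now. Two conventions before I go. On energies, energies are given in electronic energy at B3LYP-D3(BJ)/def2-SVP in the gas phase, unless something else is named, and a barrier is counted from the minimum at the reactant end of the path. On the bonds, the bond orders are of Wiberg's kind, in the IAO basis.

I look at the two ring bonds near the start of the stretch. 1% into the stretch of the path in which the bonds change, the electronic energy at B3LYP-D3(BJ)/def2-SVP in the gas phase stands at 15.2 kcal/mol above the minimum at the reactant end of the path; C5-C4 is 1.67 Å long (bond order 0.93), C2-C8 is 1.64 Å long (0.92).

Next I want the top of the profile, with the same two bonds in view. 72% into that stretch the energy stands at 70.5 kcal/mol; C5-C4 is 2.44 Å long (bond order 0.24), C2-C8 is 2.53 Å long (0.23).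

That point is the saddle point. The calculation gives a 70.5 kcal/mol barrier in electronic energy above the minimum at the reactant end of the path at B3LYP-D3(BJ)/def2-SVP in the gas phase. On the same geometry, the second method gives an 80.9 kcal/mol barrier in electronic energy above the minimum at the reactant end of the path at ωB97M-V/def2-TZVP//B3LYP-D3(BJ)/def2-SVP in the gas phase.

Now I go through the questions one by one. On the height: the blind forecast of 46.0 kcal/mol for the barrier in electronic energy above the minimum at the reactant end of the path at B3LYP-D3(BJ)/def2-SVP in the gas phase came out 24.5 kcal/mol too low.

On the sequence of the two cleavages: the blind forecast that C2-C8 would change before C5-C4 along the path does not hold: along the path C2-C8 and C5-C4 change together.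

On the place of the saddle point: the forecast that the transition state would be late holds: judged by how far the bond changes have come, the transition state is late.

On the number of stages: the forecast that the path would run in one stage holds: the path runs in one stage.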